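Two methyl groups on the carbon next to the ether oxygen: the forecaster thought that was what would matter most. The step as drawn is `[C@H]1(CC(O[c:9]2[c:6]1c(/C=C/c1ccc(O)cc1)c([c:4]([cH:5]2)[O:7][C:10](C)([CH:3]=[CH2:11])C)O[C@H]1[C@H](O)[C@H]([C@H](O)[C@@H](CO)O1)O)=O)c1ccc(O)c(c1)OC>>C[C:10](=[CH:3][CH2:11][C@@H:5]1[C:9]2=[C:6](C(/C=C/c3ccc(O)cc3)=C([C:4]1=[O:7])O[C@H]1[C@H](O)[C@H]([C@@H]([C@@H](CO)O1)O)O)[C@@H](CC(=O)O2)c1ccc(c(c1)OC)O)C`. What happens here is a Claisen shift of an allyl aryl ether.

Read the drawing like any other. On the left, O7 sits on the ring carbon C4 and carries C10, which bears the two methyl groups and the vinyl group made of C3 and C11. C5 is the ring carbon with a hydrogen, between C4 and C9, and C9 carries the lactone ring oxygen. On the right, C11-C5 forms and C10-O7 breaks. O7-C4 rises to a double bond, as does C3-C10, while C11-C3 turns into a single bond. In the old benzene ring, C4-C5 and C5-C9 drop to single bonds and C9-C6 rises to a double bond.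

The forecaster expected the loss of the benzene ring to push the barrier up. It reasoned that the methyl groups on C10 would weaken the carbon-oxygen bond and would stabilise positive charge developing at C10. The forecaster expected the sugar-bearing oxygen, the lactone oxygen and the styryl group to donate into the ring. It thought the lactone oxygen on C9 would enrich C5 and help it attack C11. The forecaster also thought the neighbouring sugar group would destabilise the reactant ether somewhat. These effects were expected to bring the barrier down. For the geometry, the forecaster pictured a dissociative transition state, with cleavage running ahead of bond formation. It expected C11-C5 to be the longer of the two distances, since the stabilised allyl fragment should need less help from the new bond.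

Now the calculation. The energies and coordinates are those of the neural network potential OrbMol v2. Numbers mean gas-phase electronic energy, measured from the minimum at the start of the path.

How high is the climb? The computation gives a 28.0 kcal/mol barrier. The blind forecast of 28.0 kcal/mol for the barrier turned out right to the printed digit. Next comes a reaction energy of 1.9 kcal/mol from one end of the path to the other. One initial conformer underlies the barrier.

What does the saddle point look like, bond by bond? GFN2-xTB yielded the bond orders, of Wiberg's kind. The bonds being made and broken show a bond order of 0.30 for C11-C5 in the transition state and a bond order of 0.24 for C10-O7. The ring bonds have a bond order of 1.21 for C4-C5, a bond order of 1.24 for C5-C9 and a bond order of 1.48 for C9-C6. The carbonyl to be carries a bond order of 1.40 for O7-C4. The side chain comes with a bond order of 1.39 for C3-C10 and a bond order of 1.51 for C11-C3.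

Now the distances, which a chemist can picture directly. The ether link shows C10-O7 of length 1.47 Å at the reactant end and C10-O7 at 2.16 Å at the saddle. The guess of 2.40 Å for C10-O7 proved 0.24 Å too long. The new link to the ring has C11-C5 measuring 1.57 Å in the path's last minimum and C11-C5 at 2.21 Å at the saddle point. The forecast of 2.55 Å for C11-C5 was 0.34 Å too long. The potential imitates ωB97M-V in def2-TZVPD. The energy of the saddle point was lowered by three tenths of a kcal/mol, a shift fitted to DFT on similar steps. Not drawn is a hydrogen bond at all three points, from a hydroxyl hydrogen to O7.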